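Start with the bonds that have to be made and broken, atom by atom, in this drawing: `CC[C:1]#[N+:6][N-:4]C.C[N:3]=[CH2:2]>>CC[C:1]1=[N:6][N:4](C)[CH2:2][N:3]1C`. As drawn, from left to right, this step is a 1,3-dipolar cycloaddition of a nitrile imine to an imine.

Two bonds have to be made: C1-N3 forms, and N4-C2 forms. And which have to be broken? No link between two labelled atoms breaks outright. N3-C2 drops to a single bond, and C1-N6, drawn triple on the left, is drawn double on the right.

What are the molecules that carry these bonds? One partner is an open chain of three atoms, C1, N6 and N4, with a formal plus charge on N6 and a formal minus charge on N4. An ethyl group sits on C1 and a methyl group on N4. The other partner is the imine: N3 carries a methyl group, and C2 is a methylene end. What do you have on the right? One neutral molecule, built on a five-membered ring of two carbons and three nitrogens, with both formal charges gone.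

Throughout this class two molecules become one; for both reaction energies the reactant side's energy is taken off the product side's: a difference between the separate, relaxed molecules of the two sides; geometries, harmonic frequencies and energies are all computed at B3LYP-D3(BJ)/def2-SVP in the gas phase; each species counts as an ideal gas at 1 atm, 298.15 K. In electronic energy the reaction energy is -63.6 kcal/mol, in free energy -43.9 kcal/mol: this step's correction comes to +19.7 kcal/mol. The entropy term alone comes to +15.9 kcal/mol: the product is one molecule where two moved and turned freely, and that motion is now vibration; the rest of the correction, +3.8 kcal/mol, is zero-point energy and thermal enthalpy. Taking every class together, over 22,021 computed steps in which two molecules become one, none larger than 28 non-hydrogen atoms, the correction has a median of +18.1 kcal/mol, and four in five lie between +16.1 kcal/mol and +19.7 kcal/mol; where no class is known, add 18.1 kcal/mol to the electronic reaction energy and keep a margin of 2.0 kcal/mol. That margin comes from the classes counted, most of them cycloadditions, and does not hold for every class: many steps that join two molecules add only about 15 kcal/mol. Set apart as this class, 49 counted steps show a median correction of +19.2 kcal/mol, with +18.1 kcal/mol to +20.5 kcal/mol for four in five; the step told here stands inside that range. On a further step of the class the estimate of the reaction energy in free energy is its electronic reaction energy plus 19.2 kcal/mol, give or take 1.3 kcal/mol, that range's farthest reach from its median; what the margin covers is the correction's spread, not the error of a reaction energy. For this step the coarser estimate is -45.5 kcal/mol, the computed value -43.9 kcal/mol: 1.6 kcal/mol away, inside the coarser rule's margin of 2.0 kcal/mol. With the class known, -63.6 kcal/mol plus 19.2 kcal/mol comes to -44.4 kcal/mol, which leaves 0.5 kcal/mol to the computed -43.9 kcal/mol, inside the class's margin of 1.3 kcal/mol; on this step the class's rule is the closer of the two.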